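The bonds to make in `c1csc([C:5]#[N+:1][O-:2])c1.C[C:9](C)=[CH2:3]>>C[C:9]1(C)[C:5](c2cccs2)=[N:1][O:2][CH2:3]1` are C5-C9 and O2-C3. No bond on the drawing comes apart completely: C9-C3 drops to a single bond, and C5-N1, drawn triple on the left, is drawn double on the right.

Look at what goes into the flask. C5 carries the thiophene ring and is joined to N1; N1 bears a plus charge and O2 a minus charge. In the alkene, C9 holds two methyl groups and C3 is the bare methylene end. So C5 has to bond to the carbon with the methyls, and O2 has to bond to the methylene end. On the right, C9, C5, N1, O2 and C3 make up a ring of five atoms, with both methyls on C9 and the thiophene ring on C5.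

The step drawn here, read from left to right, is a 1,3-dipolar cycloaddition of a nitrile oxide to an alkene.

At the saddle point, the reacting atoms C5, N1, O2, C3 and C9 form a ring of five atoms. That structure and the minima on both sides were optimised at B3LYP-D3(BJ)/def2-SVP, and every other level here is a single point on those geometries. A synthetic chemist who meets a barrier in a paper has to ask which level it belongs to. How far does the number shift from level to level for this step? And how high is the barrier at each of them?

Here the level is B3LYP-D3(BJ)/def2-SVP in the gas phase, energies are told in electronic energy and a barrier is measured from the separated molecules, save where something else is named.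

Start with the level that shares its basis set with the optimisation: from B3LYP-D3(BJ)/def2-SVP to B3LYP/def2-SVP//B3LYP-D3(BJ)/def2-SVP the barrier, counted from the separated molecules, rises by 9.1 kcal/mol; both barriers are in electronic energy in the gas phase. Next stands the level that differs in its basis set alone: from B3LYP-D3(BJ)/def2-SVP to B3LYP-D3(BJ)/6-31G(d)//B3LYP-D3(BJ)/def2-SVP the barrier, counted from the separated molecules, falls by 2.1 kcal/mol; both barriers are in electronic energy in the gas phase. Last comes the level that differs in both functional and basis set: from B3LYP-D3(BJ)/def2-SVP to ωB97X-D/6-311+G(d,p)//B3LYP-D3(BJ)/def2-SVP the barrier, counted from the separated molecules, rises by 4.5 kcal/mol; both barriers are in electronic energy in the gas phase.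

Now the barriers themselves, in that order. To reach the saddle point from the nitrile oxide and the alkene, the calculation starts from a barrier that comes to 12.2 kcal/mol above the separated molecules, in electronic energy at B3LYP-D3(BJ)/def2-SVP in the gas phase. The next entry is a barrier that comes to 21.3 kcal/mol above the separated molecules, in electronic energy at B3LYP/def2-SVP//B3LYP-D3(BJ)/def2-SVP in the gas phase. Then there is a barrier that comes to 10.1 kcal/mol above the separated molecules, in electronic energy at B3LYP-D3(BJ)/6-31G(d)//B3LYP-D3(BJ)/def2-SVP in the gas phase. The series closes with a barrier that comes to 16.7 kcal/mol above the separated molecules, in electronic energy at ωB97X-D/6-311+G(d,p)//B3LYP-D3(BJ)/def2-SVP in the gas phase.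

What about the other end of the step, the finished ring `CC1(C)CON=C1c1cccs1` set against the two starting molecules?

For closing the ring, the calculation opens with a -40.0 kcal/mol reaction energy between the separate, relaxed molecules of the two sides, in electronic energy at B3LYP-D3(BJ)/def2-SVP in the gas phase. The next entry is a -31.5 kcal/mol reaction energy between the separate, relaxed molecules of the two sides, in electronic energy at B3LYP/def2-SVP//B3LYP-D3(BJ)/def2-SVP in the gas phase. Then there is a -44.1 kcal/mol reaction energy between the separate, relaxed molecules of the two sides, in electronic energy at B3LYP-D3(BJ)/6-31G(d)//B3LYP-D3(BJ)/def2-SVP in the gas phase. The series closes with a -45.0 kcal/mol reaction energy between the separate, relaxed molecules of the two sides, in electronic energy at ωB97X-D/6-311+G(d,p)//B3LYP-D3(BJ)/def2-SVP in the gas phase.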